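We put the step on the board and read it from left to right: `C[S@:6](=[O:9])[C:7](C)(C)[CH2:3]c1cccnc1>>C[S:6][OH:9].C[C:7](C)=[CH:3]c1cccnc1`.

The forecaster pictured O9 reaching across to pull H3 off C3 in an internal step that would need no outside reagent. As drawn, from left to right, this step is a sulfoxide syn elimination. Let us read the drawing slowly. S6 carries a methyl group and O9, and it is joined to C7. C7 carries two methyl groups and is joined to C3, and C3 carries the pyridine ring and H3. Going from left to right, H3-O9 forms, H3-C3 breaks, C7-S6 breaks, S6-O9 drops to a single bond, and C3-C7 rises to a double bond.

Now we follow the forecaster from these structures toward a barrier. The forecaster reasoned that both ends of the molecule should help. The forecaster argued that the two methyl groups on C7 would stabilise developing positive character there and would make the carbon-sulfur bond cheaper to stretch. It reasoned that H3 would be benzylic in character and that the growing double bond would conjugate with the pyridine ring. The forecaster thought that carbanionic or radical-like character on C3 would spread into that ring. It assumed that the ring nitrogen would make H3 slightly more acidic. The forecaster concluded that these effects should bring the barrier down, and it guessed a single figure for the climb.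

The forecaster pictured H3 roughly midway in its transfer at the transition state. It reasoned that H3 would sit beyond its normal distance from C3 and would have yet to reach the distance of a hydroxyl on O9. The forecaster judged that the transition state would be balanced between reactant and product, and it guessed a length for each of the two bonds to H3.

Now we go to the calculation and stay with the geometry for a while. The saddle point it locates has a single imaginary frequency of 1020i cm-1. The path runs in one stage. We ask next which atoms carry the motion. H3-O9 makes up 52% of the stretching of the three forming and breaking bonds in the imaginary mode, H3-C3 makes up 47% of the stretching of the three forming and breaking bonds in the imaginary mode, and C7-S6 makes up 0% of the stretching of the three forming and breaking bonds in the imaginary mode.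

Let us start at the carbon end of the hydrogen's journey. The path opens with H3-C3 at 1.10 Å at the reactant end of the path. The optimised structure has H3-C3 at 1.32 Å at the transition state. The forecast of 1.38 Å for H3-C3 came out 0.06 Å too long, which counts as a hit. On the oxygen side the path closes with H3-O9 at 0.97 Å at the product end of the path. The saddle geometry has H3-O9 at 1.29 Å at the transition state. The forecast of 1.22 Å for H3-O9 came out 0.07 Å too short, which counts as a hit. The carbon-sulfur bond remains to be looked at. It starts with C7-S6 at 1.91 Å at the reactant end of the path, and the computed geometry has C7-S6 at 2.50 Å at the transition state.

Next we ask how far each bond has come, and for that we need a measure. By bond order is meant the Wiberg bond order in the IAO basis, by charge the IAO charge, at B3LYP-D3(BJ)/def2-SVP. The saddle structure carries an H3-O9 bond order of 0.40 at the transition state and an H3-C3 bond order of 0.48. Beside these we write a C7-S6 bond order of 0.35 and a C3-C7 bond order of 1.30. The bond order of H3-C3 at the transition state, 0.48, is larger than that of C7-S6, 0.35. With the bond orders on the board, we turn to progress. H3-O9 stands at 48% of its change in bond order at the transition state, H3-C3 stands at 50% of its change in bond order, and C7-S6 stands at 56% of its change in bond order. The three forming and breaking bonds have made 51% of their change in bond order on average. H3-C3 and H3-O9 are about equally far along at the transition state, and along the path H3-C3 and H3-O9 change together. The blind forecast that the transition state would be central holds: this is a central transition state.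

Let us also look at the sulfur and the oxygen, the two atoms that were bonded to each other at the start. The sulfur atom shows a charge of 0.99 e on S6 at the reactant end of the path and then a charge of 0.58 e on S6 at the transition state. The oxygen atom shows a charge of -0.88 e on O9 at the reactant end of the path and then a charge of -0.70 e on O9 at the transition state.

Only the energies are left, and we have kept them off the board until now. Before we write any of them, we agree that unless something else is named, barriers are counted from the reactant at its lowest located minimum and given in electronic energy, in the gas phase, at PBE0-D3(BJ)/def2-TZVP//B3LYP-D3(BJ)/def2-SVP. For the whole step we write down a reaction energy of 19.3 kcal/mol between the separate, relaxed molecules of the two sides, in electronic energy at PBE0-D3(BJ)/def2-TZVP//B3LYP-D3(BJ)/def2-SVP in the gas phase. For the climb itself the calculation gives a barrier that comes to 30.3 kcal/mol above the reactant at its lowest located minimum, in electronic energy at PBE0-D3(BJ)/def2-TZVP//B3LYP-D3(BJ)/def2-SVP in the gas phase. The blind forecast of 27.0 kcal/mol for the barrier in electronic energy above the reactant at its lowest located minimum at PBE0-D3(BJ)/def2-TZVP//B3LYP-D3(BJ)/def2-SVP in the gas phase came out 3.3 kcal/mol too low.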